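`C=[C:2](C)/[C:3](N)=[C:4](/N)[NH:6]N`

Amino groups sit on both C3 and C4 in `C=[C:2](C)/[C:3](N)=[C:4](/N)[NH:6]N>>C=[C:2](C)[NH:6]N.N[C:3]#[C:4]N`. Next to them, C4 carries N6, which bears a further nitrogen, and C3 carries C2, which bears a methyl group and a methylene end.

Which bonds have to change? N6-C2 is a new bond, C3-C2 breaks and N6-C4 breaks, while C4-C3 rises to a triple bond. One product is `C=[C:2](C)[NH:6]N`, where N6 stands on C2; the other is `N[C:3]#[C:4]N`, where C3 and C4 keep their amino groups.

Which atoms take part? C2, C3, C4 and N6 are the reacting atoms, and at the saddle point they form a ring of four atoms.

Where was that saddle point found? It and the minima on both sides were optimised at B3LYP-D3(BJ)/def2-SVP, and every other level below is a single point on those geometries. Two questions stay open: how high is the barrier, and how far does the number differ from one level to the next?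

How high is it at the level of the geometry? The level is B3LYP-D3(BJ)/def2-SVP in the gas phase and the energies are given in electronic energy, unless something else is named; a barrier is counted from the minimum at the reactant end of the path. The step has a barrier in electronic energy above the minimum at the reactant end of the path at B3LYP-D3(BJ)/def2-SVP in the gas phase that comes to 83.3 kcal/mol. Between its two ends lies a 36.6 kcal/mol reaction energy in electronic energy between the minima at the two ends of the path at B3LYP-D3(BJ)/def2-SVP in the gas phase.

What comes out with the dispersion term left off the same functional and basis set? This single point carries a barrier in electronic energy above the minimum at the reactant end of the path at B3LYP/def2-SVP//B3LYP-D3(BJ)/def2-SVP in the gas phase that comes to 84.0 kcal/mol. Beside it stands a 35.0 kcal/mol reaction energy in electronic energy between the minima at the two ends of the path at B3LYP/def2-SVP//B3LYP-D3(BJ)/def2-SVP in the gas phase. At B3LYP-D3(BJ)/def2-SVP, in electronic energy, the D3(BJ) dispersion term moves the barrier, counted from the minimum at the reactant end of the path, by 0.7 kcal/mol, which counts as about the same.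

What does a level with another functional and another basis set give? There the step has a barrier in electronic energy above the minimum at the reactant end of the path at M06-2X/def2-TZVP//B3LYP-D3(BJ)/def2-SVP in the gas phase that comes to 89.1 kcal/mol. With it comes a 34.8 kcal/mol reaction energy in electronic energy between the minima at the two ends of the path at M06-2X/def2-TZVP//B3LYP-D3(BJ)/def2-SVP in the gas phase. Going from B3LYP-D3(BJ)/def2-SVP to M06-2X/def2-TZVP//B3LYP-D3(BJ)/def2-SVP, in electronic energy in the gas phase, raises the barrier, counted from the minimum at the reactant end of the path, by 5.8 kcal/mol.

And a third functional on that same basis set? Here the calculation arrives at a barrier in electronic energy above the minimum at the reactant end of the path at ωB97M-V/def2-TZVP//B3LYP-D3(BJ)/def2-SVP in the gas phase that comes to 87.5 kcal/mol. Alongside it stands a 37.6 kcal/mol reaction energy in electronic energy between the minima at the two ends of the path at ωB97M-V/def2-TZVP//B3LYP-D3(BJ)/def2-SVP in the gas phase. Going from B3LYP-D3(BJ)/def2-SVP to ωB97M-V/def2-TZVP//B3LYP-D3(BJ)/def2-SVP, in electronic energy in the gas phase, raises the barrier, counted from the minimum at the reactant end of the path, by 4.2 kcal/mol.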